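`O=[c:7]1[o:6][c:9](-c2cccc(-c3ccccc3F)c2)[n:8][s:1]1`

What happens to C9-O6 and S1-C7 in `O=[c:7]1[o:6][c:9](-c2cccc(-c3ccccc3F)c2)[n:8][s:1]1>>O=[C:7]=[O:6].Fc1ccccc1-c1cccc([C:9]#[N+:8][S-:1])c1`, and which bonds are new on the right-hand side?

As drawn, from left to right, this step is a loss of carbon dioxide from a 1,3,4-oxathiazol-2-one to a nitrile sulfide.

Let us take it atom by atom, starting with the two bonds you name: both of them break, C9-O6 and S1-C7. No pair of atoms is joined on the right that was apart on the left, and what is new lies in bonds between atoms that were already neighbours. C7-O6, a single bond in the ring, rises to a double bond. C9-N8, drawn double in the ring, is a triple bond on the product side.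

Now look at each molecule in turn. The reactant, `O=c1oc(-c2cccc(-c3ccccc3F)c2)ns1`, is a five-membered ring holding two carbons, one oxygen, one nitrogen and one sulfur. In the labelled form, `O=[c:7]1[o:6][c:9](-c2cccc(-c3ccccc3F)c2)[n:8][s:1]1`, C7 carries an unlabelled carbonyl oxygen outside the ring, and C9 carries a phenyl ring. That phenyl ring bears, meta to C9, a second phenyl ring, which has a fluorine ortho to the bond between the two rings.

The right-hand side holds two molecules. One is carbon dioxide, `O=[C:7]=[O:6]`, in which C7 stands between O6 and the unlabelled oxygen, with a double bond to each. The other is the nitrile sulfide, `Fc1ccccc1-c1cccc([C:9]#[N+:8][S-:1])c1`, in which C9 carries the same aryl group. N8 has a formal positive charge, and S1, now bonded to N8 alone, has a formal negative charge.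

Both levels are run on one set of geometries, from B3LYP-D3(BJ)/def2-SVP; by reaction energy is meant the difference between the separate, relaxed molecules of the two sides; all energies are electronic energies in the gas phase.

From M06-2X/def2-TZVP to ωB97M-V/def2-TZVP this step's reaction energy goes from 17.3 kcal/mol to 22.0 kcal/mol: the reaction energy shifts by +4.7 kcal/mol.

In this class, with 261 steps counted, shifts run from +4.4 kcal/mol to +5.0 kcal/mol in eight cases of ten, with a median of +4.7 kcal/mol; among those counted, this step lies inside that span.

With a further step of this class in hand, add 4.7 kcal/mol to its reaction energy at M06-2X/def2-TZVP to estimate the one at ωB97M-V/def2-TZVP, usually to within 0.3 kcal/mol, that span's farthest reach from its median; the margin tells how well the one level can stand in for the other in this class, not how accurate either is.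

Worked on this step, 17.3 kcal/mol plus 4.7 kcal/mol makes 22.0 kcal/mol: the value at ωB97M-V/def2-TZVP, to the tenth.

How often such an estimate holds was counted on some computed cases of the class; for further cases it may hold less often.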